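From `CS(=O)(=O)[N:3]=[N+:4]=[N-:1].COC(=O)[C:7]#[C:5]C(F)(F)F>>COC(=O)[c:7]1[n:3](S(C)(=O)=O)[n:4][n:1][c:5]1C(F)(F)F`, the bonds to be made are N3-C7 and N1-C5, and no bond is drawn as breaking outright. The step drawn here, read from left to right, is a 1,3-dipolar cycloaddition of an azide to an alkyne. One molecule is methanesulfonyl azide: a sulfur atom carrying a methyl group and two oxygens is bonded to N3 of the chain N3, N4, N1. The drawing places a positive formal charge on N4 and a negative one on N1, the terminal nitrogen. The other molecule is an alkyne with the triple bond C7-C5. C7 carries a methyl ester group through its carbonyl carbon, and C5 carries a trifluoromethyl group, with no hydrogen on either alkyne carbon. The pairing as drawn joins N3, the nitrogen that bears the sulfonyl group, to C7, the ester end of the alkyne. N1, which bears no substituent, is joined to C5, the trifluoromethyl end. In the product, N3, N4, N1, C5 and C7 make up a five-membered ring, a triazole, and the drawing carries no formal charges. N3 is now bonded to sulfur, N4 and C7. C7-C5 is a ring bond, and the ester and trifluoromethyl groups stand on neighbouring ring carbons. Nothing was optimised in a solvent model: the gas-phase geometries are kept, and the energy in such a model is computed on them as they are; every barrier here is an electronic energy at B3LYP-D3(BJ)/def2-SVP; a barrier is counted from the separated molecules. For this step the calculation gives a barrier of 11.1 kcal/mol in a conductor-like polarizable continuum model of acetonitrile and of 9.9 kcal/mol in the SMD (solvation model based on density) continuum model of acetonitrile; that makes a shift of -1.2 kcal/mol. In the class as counted, 465 steps, the median shift of the barrier is -1.1 kcal/mol; eight of ten lie between -1.3 kcal/mol and -0.8 kcal/mol; this step, itself counted, lies within that span. Where a further step of this class comes in, to get the barrier in the SMD model of acetonitrile, take 1.1 kcal/mol off the one in the conductor-like model of acetonitrile; the margin that goes with the estimate is 0.3 kcal/mol, the farthest that the span runs from its median; the margin tells how well the one model's barrier can stand in for the other's, nothing on either model's accuracy. On the present step 11.1 kcal/mol less 1.1 kcal/mol comes out at 10.0 kcal/mol; the barrier computed in the SMD model of acetonitrile is 9.9 kcal/mol; the gap, 0.1 kcal/mol, lies inside the margin; the barrier in the conductor-like model of acetonitrile, left as it is, lies 1.2 kcal/mol from the value computed in the SMD model of acetonitrile. On the same geometries the more reliable ωB97M-V/def2-TZVP puts this step's gas-phase barrier 7.6 kcal/mol higher than B3LYP-D3(BJ)/def2-SVP does.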